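Start with what sits on the reacting atoms in this reaction: `[BH3-:7][NH3+:1].C[C:9](C)=[N:3]c1ccoc1>>[BH2:7][NH2:1].C[CH:9](C)[NH:3]c1ccoc1`. As drawn, from left to right, this step is a transfer of two hydrogens from an amine borane to an imine. What do you see on the left? In the amine borane, B7 carries three hydrogens, H7 among them, and N1 carries three hydrogens, H1 among them; B7 is drawn with a formal minus charge and N1 with a formal plus charge. In the imine, C9 and N3 share the double bond. C9 carries two methyl groups, and N3 carries a five-membered ring with one oxygen, joined through a ring carbon that is not bonded to that oxygen. Which hydrogen goes where? H1 passes from N1 to N3: H1-N1 breaks and H1-N3 forms. H7 passes from B7 to C9: B7-H7 breaks and H7-C9 forms. C9-N3 drops to a single bond. And what is new on the right? C9 now bears the former H7 beside its two methyl groups, N3 bears the former H1 beside its ring, and B7 and N1 each bear two hydrogens, their formal charges gone. Both barriers are electronic energies in the gas phase, counted from the separated molecules, on geometries from B3LYP-D3(BJ)/def2-SVP. +7.8 kcal/mol: by so much this step's barrier moves from B3LYP-D3(BJ)/def2-SVP, 5.4 kcal/mol, to ωB97M-V/def2-TZVP, 13.2 kcal/mol. In its class 122 steps are computed alike, median move +7.8 kcal/mol; the middle eight tenths reach from +6.9 kcal/mol to +8.8 kcal/mol: this step lies inside that span. Take what B3LYP-D3(BJ)/def2-SVP gives for the barrier of a next step computed alike, add the class's median, and the result estimates the ωB97M-V/def2-TZVP barrier within an allowance of 1.0 kcal/mol: in eight of ten cases or more a counted step stayed within the allowance. On this step itself the barrier at B3LYP-D3(BJ)/def2-SVP lies 7.8 kcal/mol from the one at ωB97M-V/def2-TZVP; the median added brings it to 13.2 kcal/mol, 0.0 kcal/mol away: within the allowance. This step belongs to the 122 steps counted.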